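`[Au+:5]<-1(<-[C:2](#[C:1]1c1c(-c2cnc3nc(N)nc(C)c3c2)cnc([O:7]C)c1[NH2:4])C)<-[P:3](c1ccccc1)(c1ccccc1)c1ccccc1`

Your organic partner is an alkyne, C1-C2, and it is bound side-on to the gold atom Au5. Here is the step: `[Au+:5]<-1(<-[C:2](#[C:1]1c1c(-c2cnc3nc(N)nc(C)c3c2)cnc([O:7]C)c1[NH2:4])C)<-[P:3](c1ccccc1)(c1ccccc1)c1ccccc1>>[Au:5](<-[P:3](c1ccccc1)(c1ccccc1)c1ccccc1)[C:1]1=[C:2]([NH2+:4]c2c(ncc(c21)-c1cc2c(C)nc(nc2nc1)N)[O:7]C)C`

The step is the closure of a five-membered ring by a neighbouring heteroatom on a gold-bound alkyne. Read the drawing outward from the triple bond. C2 carries a methyl group and C1 carries a pyridine ring. On the ring carbon next to the one holding C1 sits the amino nitrogen N4, with H4 among its hydrogens, and the following ring carbon bears the methoxy oxygen O7. Another ring carbon holds a fused pyridopyrimidine with an amino group and a methyl group of its own. The source of both geometries and energies is OrbMol v2 (a neural network potential). The system is a cation with one charge, computed without a counterion.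

What sits on the metal? The ligands on Au5 at the start include triphenylphosphine. Which atoms move? In the drawing C2-N4 forms, and Au5-C2 breaks. The new ring therefore holds C1, C2, N4 and the pyridine carbons between them. In the final drawing, Au5 sits on C1 and keeps P3, while N4 carries H4 and the positive charge.

The drawing gives you connections, and the shape along the path stays open. How far has N4 come on its way to C2? C2-N4 is 2.30 Å at the top of the barrier and 1.52 Å in the final form. What happens to the gold's side-on hold? In the starting form Au5-C2 is 2.29 Å, at the top of the barrier 2.72 Å, in the final form 3.06 Å. In the starting form Au5-C1 is 2.32 Å, at the top of the barrier 2.13 Å, in the final form 2.07 Å. And the alkyne itself? At the top of the barrier C1-C2 is 1.26 Å; it is 1.22 Å in the starting form and 1.34 Å in the final form. In the starting form the angle Au5-C1-C2 is 73°, at the top of the barrier 104°, in the final form 126°. Does the phosphine end of the metal take part? In the starting form Au5-P3 is 2.30 Å, at the top of the barrier 2.30 Å, in the final form 2.31 Å. At the top of the barrier the angle P3-Au5-C1 is 174°, in the final form 173°. What about H4 and the methoxy oxygen? The contact H4···O7 reads 2.6 Å at the top of the barrier, against 2.2 Å in the starting form and 2.9 Å in the final form.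

Now for the energies. OrbMol v2 imitates ωB97M-V/def2-TZVPD; a small network taught at this level on similar steps corrected the electronic energies. Zero-point energy is left out of the electronic energies. Barriers are counted from the starting form, in gas-phase electronic energy. The ring closure passes over an 11.9 kcal/mol barrier. The path was followed from one starting conformer. Counted from the start, the final form is 7.3 kcal/mol lower, which leaves a barrier of 19.2 kcal/mol for the way back. Just this step of the cycle was computed.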